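Question: how high is the barrier for the exo cycloaddition of `C=C/C=C/C(F)(F)F` to `O=C1C=CCO1`, and how does the number depend on the level at which it is quoted?

Start with the structures as drawn. In `FC(F)(F)/[CH:3]=[CH:8]/[CH:9]=[CH2:2]` the four-carbon chain runs from the plain methylene end C2 through C9 and C8 to C3, and C3 bears the trifluoromethyl group. In `O=C1OC[CH:4]=[CH:5]1` the ring alkene carbon C5 is attached to the carbonyl carbon of the lactone, and C4 is attached to the ring methylene group next to the ring oxygen. C2-C4 forms and C3-C5 forms. C9-C8 rises to a double bond, while C2-C9, C8-C3 and C4-C5 each drop to a single bond. The reacting atoms form a ring of six atoms at the exo transition state, and the product is `O=C1OC[C@@H]2CC=C[C@@H](C(F)(F)F)[C@H]12`.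

The forecaster reasoned that the conjugated carbonyl group should make the lactone a willing partner. It reasoned that the trifluoromethyl group would pull electron density from its chain end, so that the barrier should be raised. The forecaster thought that joining the carbon with the trifluoromethyl group to the carbon next to the carbonyl would be the poorer electronic pairing. For the reaction energy, the forecaster argued that trading two pi bonds for two sigma bonds should release much energy, and it reasoned that the lost conjugation of the lactone would take some of it back.

For the energies that come now, the level is ωB97M-V/def2-TZVP//B3LYP-D3(BJ)/def2-SVP in the gas phase and the energies are given in electronic energy, unless something else is named; a barrier is counted from the separated molecules. The saddle point stands at a barrier of 23.9 kcal/mol in electronic energy above the separated molecules at ωB97M-V/def2-TZVP//B3LYP-D3(BJ)/def2-SVP in the gas phase. The blind forecast of 27.0 kcal/mol for the barrier in electronic energy above the separated molecules at ωB97M-V/def2-TZVP//B3LYP-D3(BJ)/def2-SVP in the gas phase was 3.1 kcal/mol too high. Across the whole step the calculation finds a reaction energy in electronic energy between the separate, relaxed molecules of the two sides at ωB97M-V/def2-TZVP//B3LYP-D3(BJ)/def2-SVP in the gas phase that comes to -45.4 kcal/mol. On that quantity, the blind forecast of -35.0 kcal/mol for the reaction energy in electronic energy between the separate, relaxed molecules of the two sides at ωB97M-V/def2-TZVP//B3LYP-D3(BJ)/def2-SVP in the gas phase was 10.4 kcal/mol too high.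

Now the same saddle point at other levels: keeping the structures of the saddle point and of the minima on both sides as B3LYP-D3(BJ)/def2-SVP gave them, the barrier in electronic energy above the separated molecules in the gas phase is 16.1 kcal/mol at B3LYP-D3(BJ)/def2-SVP, 26.1 kcal/mol at B3LYP/6-31G(d), 21.8 kcal/mol at B3LYP-D3(BJ)/def2-TZVP, 20.2 kcal/mol at ωB97X-D/def2-SVP and 23.9 kcal/mol at ωB97M-V/def2-TZVP. Taken one at a time, set against B3LYP-D3(BJ)/def2-SVP, ωB97X-D/def2-SVP//B3LYP-D3(BJ)/def2-SVP raises the barrier, counted from the separated molecules, by 4.1 kcal/mol, both in electronic energy in the gas phase. With the other basis, set against B3LYP-D3(BJ)/def2-SVP, B3LYP-D3(BJ)/def2-TZVP//B3LYP-D3(BJ)/def2-SVP raises the barrier, counted from the separated molecules, by 5.6 kcal/mol, both in electronic energy in the gas phase. Finally, set against B3LYP-D3(BJ)/def2-SVP, B3LYP/6-31G(d)//B3LYP-D3(BJ)/def2-SVP raises the barrier, counted from the separated molecules, by 10.0 kcal/mol, both in electronic energy in the gas phase.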